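Start with the bonds in `C[CH:2]=[C:9]=O.O=[C:5]=[CH:1]Br>>C[C@@H:2]1[C:9](=O)[C@@H:1](Br)[C:5]1=O`: C2-C5 forms and C9-C1 forms, and these are the two new bonds. C2-C9 drops to a single bond, and C1-C5 drops to a single bond. The product ring has four atoms. In it C2 carries the methyl group, C1 the bromine, and C5 and C9 each keep their oxygen. The step drawn here, read from left to right, is a [2+2] cycloaddition of two ketenes to a cyclobutane-1,3-dione.

Open questions for later me: how high is the climb to the saddle point, and how many different numbers can honestly be called its barrier? Which way does each change in the kind of energy move it, and how far? What happens when only the level changes?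

For these notes, energies are given in electronic energy at ωB97M-V/def2-TZVP//B3LYP-D3(BJ)/def2-SVP in the gas phase, unless something else is named, and a barrier is counted from the separated molecules. The starting value for everything below is a barrier of 12.6 kcal/mol in electronic energy above the separated molecules at ωB97M-V/def2-TZVP//B3LYP-D3(BJ)/def2-SVP in the gas phase.

Now walk through the kinds of energy on this one saddle point. First stop is zero-point energy, where the step has a barrier of 14.3 kcal/mol in electronic energy with zero-point energy above the separated molecules at ωB97M-V/def2-TZVP//B3LYP-D3(BJ)/def2-SVP in the gas phase. Seen from the level of the geometry, going from electronic energy to electronic energy with zero-point energy at B3LYP-D3(BJ)/def2-SVP in the gas phase raises the barrier, counted from the separated molecules, by 1.7 kcal/mol. Enthalpy is the next stop, and there the step has a barrier of 13.5 kcal/mol in enthalpy above the separated molecules at ωB97M-V/def2-TZVP//B3LYP-D3(BJ)/def2-SVP in the gas phase. On the geometry's level, going from electronic energy to enthalpy at B3LYP-D3(BJ)/def2-SVP in the gas phase moves the barrier, counted from the separated molecules, by 0.9 kcal/mol, which counts as about the same. Then comes free energy, where the calculation has a barrier of 26.8 kcal/mol in free energy (harmonic, 1 atm) above the separated molecules at ωB97M-V/def2-TZVP//B3LYP-D3(BJ)/def2-SVP in the gas phase. The same comparison on the geometry's level: going from electronic energy to free energy (harmonic, 1 atm) at B3LYP-D3(BJ)/def2-SVP in the gas phase raises the barrier, counted from the separated molecules, by 14.2 kcal/mol.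

The treatment of low modes after Grimme places each vibration's entropy between that of a harmonic oscillator and that of a free rotor, the softer vibrations sitting closer to the rotor, while zero-point energy and enthalpy stay harmonic. With that treatment the saddle point stands at a barrier of 27.1 kcal/mol in free energy (low modes after Grimme, 1 atm) above the separated molecules at ωB97M-V/def2-TZVP//B3LYP-D3(BJ)/def2-SVP in the gas phase.

Next, switch the standard state. The harmonic route arrives at a barrier of 24.9 kcal/mol in free energy (harmonic, 1 M) above the separated molecules at ωB97M-V/def2-TZVP//B3LYP-D3(BJ)/def2-SVP in the gas phase. The route with low modes after Grimme arrives at a barrier of 25.2 kcal/mol in free energy (low modes after Grimme, 1 M) above the separated molecules at ωB97M-V/def2-TZVP//B3LYP-D3(BJ)/def2-SVP in the gas phase.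

Now hold the structures and swap the level alone. Keeping the structures of the saddle point and of the minima on both sides as B3LYP-D3(BJ)/def2-SVP gave them, the barrier in electronic energy above the separated molecules in the gas phase is 9.0 kcal/mol at B3LYP-D3(BJ)/def2-SVP, 12.5 kcal/mol at B3LYP/6-31G(d), 10.8 kcal/mol at B3LYP-D3(BJ)/def2-TZVP and 12.6 kcal/mol at ωB97M-V/def2-TZVP. Taking the shifts one at a time, set against B3LYP-D3(BJ)/def2-SVP, B3LYP/6-31G(d)//B3LYP-D3(BJ)/def2-SVP raises the barrier, counted from the separated molecules, by 3.5 kcal/mol, both in electronic energy in the gas phase. Likewise, set against B3LYP-D3(BJ)/def2-SVP, B3LYP-D3(BJ)/def2-TZVP//B3LYP-D3(BJ)/def2-SVP raises the barrier, counted from the separated molecules, by 1.8 kcal/mol, both in electronic energy in the gas phase.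

Last, where the step leads. The path shows a -26.3 kcal/mol reaction energy in electronic energy between the minima at the two ends of the path at B3LYP-D3(BJ)/def2-SVP in the gas phase. The step ends with a -27.5 kcal/mol reaction energy in electronic energy between the minima at the two ends of the path at ωB97M-V/def2-TZVP//B3LYP-D3(BJ)/def2-SVP in the gas phase.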